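What can be read off the drawing before anything is computed? The first molecule is `CO[C:1](=[CH2:3])/[CH:9]=[CH:5]/OC(C)=O`. A methoxy group sits on C1, next to the bare methylene end C3. At the other end of the chain, C5 carries one hydrogen and the oxygen of an ester group, with C9 between it and C1. The second molecule is `O=[N+]([O-])[C:7]#[C:2]C(F)(F)F`: a nitro group sits on C7, a trifluoromethyl group sits on C2, and the two carbons share a triple bond.

Two pairings are possible, and the question is which end meets which carbon. Path 1 is `CO[C:1](=[CH2:3])/[CH:9]=[CH:5]/OC(C)=O.O=[N+]([O-])[C:7]#[C:2]C(F)(F)F>>CO[C:1]1=[CH:9][C@H:5](OC(C)=O)[C:2](C(F)(F)F)=[C:7]([N+](=O)[O-])[CH2:3]1`, where C3-C7 and C5-C2 form. Path 2 is `CO[C:1](=[CH2:3])/[CH:9]=[CH:5]/OC(C)=O.O=[N+]([O-])[C:7]#[C:2]C(F)(F)F>>CO[C:1]1=[CH:9][C@@H:5](OC(C)=O)[C:7]([N+](=O)[O-])=[C:2](C(F)(F)F)[CH2:3]1`, where C3-C2 and C5-C7 form. Both paths make two new carbon-carbon bonds, and in each the reacting atoms form a ring of six atoms at the transition state. On either path C1-C9 rises to a double bond, while C3-C1 and C9-C5 drop to single bonds and C2-C7 drops from a triple to a double bond. The products differ in what stands next to C5: the trifluoromethyl-bearing C2 on path 1, the nitro-bearing C7 on path 2.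

What would one expect from these structures alone? The forecaster reasoned that the methoxy group and the ester oxygen would both push electron density to C3. It reasoned that C3 would be the more nucleophilic end of the chain. The forecaster judged that the nitro group would concentrate electrophilic character on C2. Path 2 would then pair C3 with C2 and C5 with C7. Path 1 would pair C3 with C7 and C5 with C2. The forecaster thought that neither of those bonds would enjoy a favourable polarization. The forecaster expected that path 2 would have the lower barrier. It also guessed a size for the gap between the two.

Before any energy, the terms: the level is ωB97M-V/def2-TZVP//B3LYP-D3(BJ)/def2-SVP in the gas phase, the energies are given in electronic energy and a barrier is counted from the separated molecules, unless something else is named. For the order of the two paths, the blind forecast that path 2 would have the lower barrier holds: the barrier in electronic energy above the separated molecules at ωB97M-V/def2-TZVP//B3LYP-D3(BJ)/def2-SVP in the gas phase on path 1, 5.9 kcal/mol, is higher than that on path 2, 3.3 kcal/mol. The blind forecast of 4.0 kcal/mol for the gap by which path 2 would lie below the other, both barriers taken in electronic energy above the separated molecules at ωB97M-V/def2-TZVP//B3LYP-D3(BJ)/def2-SVP in the gas phase, came out 1.4 kcal/mol too large, which counts as a hit.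

In the calculation, the barrier in electronic energy above the separated molecules at ωB97M-V/def2-TZVP//B3LYP-D3(BJ)/def2-SVP in the gas phase of path 1 lies 2.6 kcal/mol above that of path 2. Path 2 is favoured over path 1, of the paths computed. How do the two products compare? The reaction energy in electronic energy between the separate, relaxed molecules of the two sides at ωB97M-V/def2-TZVP//B3LYP-D3(BJ)/def2-SVP in the gas phase on path 2, -85.9 kcal/mol, and that on path 1, -85.5 kcal/mol, are about the same.

Next come the transition states, and with them a definition: bond orders are Wiberg bond orders in the IAO basis, at B3LYP-D3(BJ)/def2-SVP. How far along is each? The transition state is early in both paths. Do the two forming bonds keep pace? On path 1, C3-C7 has made 30% of its change in bond order at the transition state of path 1, and C5-C2 has made 11% of its change in bond order. On path 2, C3-C2 has made 25% of its change in bond order at the transition state of path 2, and C5-C7 has made 3% of its change in bond order. Side by side, the mean share of their change in bond order that the two forming bonds have made at the transition state of path 1, 20%, is larger than that at the transition state of path 2, 14%. The balance between the two bonds has its own measure: the synchronicity at the transition state of path 1, 0.53, is larger than that at the transition state of path 2, 0.23.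

One last question: what do the barriers look like at the geometry's own level? The barrier in electronic energy above the separated molecules at B3LYP-D3(BJ)/def2-SVP in the gas phase on path 1, -1.6 kcal/mol, is higher than that on path 2, -5.7 kcal/mol.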